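`CC(=O)O/[CH:9]=[CH:2]\[CH2:1][O:3][CH:6]=[CH2:4]`

Let us begin with the bonds. C4-C9 forms, and O3-C1 breaks. Those are the two events that carry `CC(=O)O/[CH:9]=[CH:2]\[CH2:1][O:3][CH:6]=[CH2:4]` over to `CC(=O)O[C@@H:9]([CH2:4][CH:6]=[O:3])[CH:2]=[CH2:1]`. Around them the drawn double bonds move along: C6-O3 rises to a double bond, which gives the aldehyde group, and C1-C2 rises to a double bond, which gives the terminal vinyl group. C4-C6 drops to a single bond, and C2-C9 drops to a single bond. The acetate group stays on C9 throughout, and C9 ends up as a stereocentre carrying the new carbon chain.

Now we trace the atoms on the board: C4, C6, O3, C1, C2, C9 and back to C4. At the saddle point the reacting atoms form a ring of six atoms, and the calculation finds it as a chair. The saddle point and the minima on both sides are optimised at B3LYP-D3(BJ)/def2-SVP in the gas phase, and every other level we look at is a single point on those structures.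

What do we want to know? How high is the barrier at the level of the geometries themselves, what does the step give back, and what number does each of the other levels attach to it?

We fix the convention once: barriers are counted from the reactant at its lowest located minimum; unless something else is named they are given in electronic energy, in the gas phase, at B3LYP-D3(BJ)/def2-SVP. The optimised structures yield a barrier of 27.6 kcal/mol in electronic energy above the reactant at its lowest located minimum at B3LYP-D3(BJ)/def2-SVP in the gas phase. For the two sides of the step we get a reaction energy of -15.3 kcal/mol in electronic energy between the separate, relaxed molecules of the two sides at B3LYP-D3(BJ)/def2-SVP in the gas phase.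

We take the levels named after the same functional next, basis set by basis set. The single point with the next basis set comes out with a barrier of 26.0 kcal/mol in electronic energy above the reactant at its lowest located minimum at B3LYP-D3(BJ)/6-31G(d)//B3LYP-D3(BJ)/def2-SVP in the gas phase. Against our starting value, in electronic energy in the gas phase, the change from B3LYP-D3(BJ)/def2-SVP to B3LYP-D3(BJ)/6-31G(d)//B3LYP-D3(BJ)/def2-SVP lowers the barrier, counted from the reactant at its lowest located minimum, by 1.6 kcal/mol. With that same basis set we also have a barrier of 30.4 kcal/mol in electronic energy above the reactant at its lowest located minimum at B3LYP/6-31G(d)//B3LYP-D3(BJ)/def2-SVP in the gas phase. Here, in electronic energy in the gas phase, the change from B3LYP-D3(BJ)/def2-SVP to B3LYP/6-31G(d)//B3LYP-D3(BJ)/def2-SVP raises the barrier, counted from the reactant at its lowest located minimum, by 2.8 kcal/mol. The reaction energy there is a reaction energy of -13.9 kcal/mol in electronic energy between the separate, relaxed molecules of the two sides at B3LYP/6-31G(d)//B3LYP-D3(BJ)/def2-SVP in the gas phase.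

Then the triple-zeta levels, one name at a time. We write down a barrier of 26.7 kcal/mol in electronic energy above the reactant at its lowest located minimum at B3LYP-D3(BJ)/def2-TZVP//B3LYP-D3(BJ)/def2-SVP in the gas phase. Set beside the starting value, in electronic energy in the gas phase, the change from B3LYP-D3(BJ)/def2-SVP to B3LYP-D3(BJ)/def2-TZVP//B3LYP-D3(BJ)/def2-SVP moves the barrier, counted from the reactant at its lowest located minimum, by 0.9 kcal/mol, which counts as about the same.

Two names remain on the board. For one of them, in electronic energy in the gas phase, the change from B3LYP-D3(BJ)/def2-SVP to M06-2X/def2-TZVP//B3LYP-D3(BJ)/def2-SVP raises the barrier, counted from the reactant at its lowest located minimum, by 6.3 kcal/mol. Its companion number is a reaction energy of -14.0 kcal/mol in electronic energy between the separate, relaxed molecules of the two sides at M06-2X/def2-TZVP//B3LYP-D3(BJ)/def2-SVP in the gas phase. For the other, in electronic energy in the gas phase, the change from B3LYP-D3(BJ)/def2-SVP to ωB97X-D/def2-TZVP//B3LYP-D3(BJ)/def2-SVP raises the barrier, counted from the reactant at its lowest located minimum, by 6.2 kcal/mol. Beside it we note a reaction energy of -16.3 kcal/mol in electronic energy between the separate, relaxed molecules of the two sides at ωB97X-D/def2-TZVP//B3LYP-D3(BJ)/def2-SVP in the gas phase.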